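Notes to self on one reaction step. The forecaster could see the structures, the bonds that change, the level, the medium and what was asked; it could see none of the calculation's numbers. The reaction as drawn is `[H]/N=[CH:2]/C.C=[CH:3][N:9](C)C>>[H]/N=[C:2](/C)[N:9](C)C.C=[CH2:3]`. Here partner A is `[H]/N=[CH:2]/C`, which bears C2 and H2, and partner B is `C=[CH:3][N:9](C)C`, which bears C3 and N9.

C2 carries H2, a methyl group and a double bond to nitrogen. C3 is the inner carbon of the vinyl group and carries N9, and N9 carries two methyl groups. On the product side N9 sits on C2 and the former H2 sits on C3. Two bonds form, C3-H2 and N9-C2. Two bonds break, C2-H2 and N9-C3. So H2 moves one way and N9 moves the other, between the same two carbons.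

The forecaster pictured a ring of four atoms with H2 bridging C2 and C3. It reasoned that N9 would have to squeeze across that same small ring. The forecaster argued that no cheap stepwise route would be open in this system, and that all four bond changes would be paid for in one event. It judged a thermal exchange of this kind to be costly by nature, with an orbital topology that would be unfavourable. In the forecaster's view the substituents would soften this only modestly. It reasoned that the lone pair on N9 would push density toward the terminal vinyl carbon and leave C3 with little appetite for H2. It thought C2 would be mildly electrophilic and able to take up N9. The forecaster guessed a single figure for the barrier from all this.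

The forecaster reasoned that the product would gain conjugation between its two nitrogens. That should make the step level or slightly downhill, and the transition state should then be neither strongly early nor strongly late. It expected a central transition state with N9 roughly midway between C2 and C3. Both N9-C2 and N9-C3 should be stretched at that point, with the breaking N9-C3 a little shorter than the forming N9-C2. The forecaster guessed a length for each.

Now to the calculation. Energies are given in electronic energy at M06-2X/def2-TZVP//B3LYP-D3(BJ)/def2-SVP in the gas phase, unless something else is named, and a barrier is counted from the separated molecules. For the climb itself, with the saddle point and the minima on both sides kept as optimised at B3LYP-D3(BJ)/def2-SVP, the barrier in electronic energy above the separated molecules in the gas phase comes to 76.6 kcal/mol at B3LYP-D3(BJ)/def2-SVP, 82.2 kcal/mol at ωB97M-V/def2-TZVP and 80.0 kcal/mol at M06-2X/def2-TZVP. The blind forecast of 65.0 kcal/mol for the barrier in electronic energy above the separated molecules at M06-2X/def2-TZVP//B3LYP-D3(BJ)/def2-SVP in the gas phase came out 15.0 kcal/mol too low. The step as a whole comes with a -5.1 kcal/mol reaction energy in electronic energy between the separate, relaxed molecules of the two sides at M06-2X/def2-TZVP//B3LYP-D3(BJ)/def2-SVP in the gas phase.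

The path has a single stage, and the saddle point on it has a single imaginary frequency of 1096i cm-1.

Next, the two bonds to nitrogen. The bond that breaks starts from N9-C3 at 1.38 Å at the reactant end of the path, and the optimised saddle point has N9-C3 at 1.52 Å at the transition state. The forecast of 1.90 Å for N9-C3 came out 0.38 Å too long. For the bond that forms, the far end of the path has N9-C2 at 1.39 Å at the product end of the path, and the saddle point has N9-C2 at 1.68 Å at the transition state. The forecast of 1.95 Å for N9-C2 came out 0.27 Å too long.

Then the hydrogen. Its old bond goes from C2-H2 at 1.11 Å at the reactant end of the path to C2-H2 at 1.64 Å at the transition state. Its new bond stands at C3-H2 at 1.38 Å, on the way to C3-H2 at 1.09 Å at the product end of the path. Of the stretching of the four forming and breaking bonds in the imaginary mode, C3-H2 makes up 57%, and of the stretching of the four forming and breaking bonds in the imaginary mode, C2-H2 makes up 42%. Of the stretching of the four forming and breaking bonds in the imaginary mode, N9-C2 makes up 0%, and of the stretching of the four forming and breaking bonds in the imaginary mode, N9-C3 makes up 0%.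

Now the electrons. The charges are IAO charges and the bond orders are of Wiberg's kind, in the IAO basis, at B3LYP-D3(BJ)/def2-SVP. Between the frontier orbitals of the two partners, the gap from the HOMO of partner A to the LUMO of partner B at B3LYP-D3(BJ)/def2-SVP, 8.2 eV, is larger than the gap from the HOMO of partner B to the LUMO of partner A at B3LYP-D3(BJ)/def2-SVP, 5.3 eV. Partner B has given up 0.10 e of charge at the transition state, and partner A has taken up 0.10 e of charge at the transition state. The migrating hydrogen carries 0.10 e on H2 at the reactant end of the path, and the saddle point has -0.03 e on H2 at the transition state.

Last, how far each bond has come. The bond order of N9-C3 at the transition state, 0.87, is larger than that of C2-H2, 0.28, and the bond order of N9-C2 at the transition state, 0.67, is larger than that of C3-H2, 0.51. C2-H2 has covered 70% of the way to its product bond order at the transition state, and N9-C3 has covered 25% of the way to its product bond order. C3-H2 has covered 54% of the way to its product bond order, and N9-C2 has covered 58% of the way to its product bond order. On average the four forming and breaking bonds stand at 52% of their change in bond order, with a synchronicity of 0.83 at the transition state. The blind forecast that the transition state would be central holds: this is a central transition state.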